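How does the isocyanide turn into the nitrile in `COCc1ccc[c:1]([N+:9]#[C-:6])c1>>COCc1ccc[c:1]([C:6]#[N:9])c1`, and how high is the barrier?

Let us start with the bonds. C1-C6 has to form and C1-N9 has to break, and those two make up the whole list of changes. Now read the left side of the drawing slowly. C1 is a carbon of a benzene ring, and it holds the group through nitrogen, the atom N9. N9 is triply bonded to C6, and C6 is the terminal atom, bonded to nothing else. As drawn, N9 bears a formal plus charge and C6 a formal minus charge.

Then read the right side. C1 now holds the group through carbon, the atom C6, and N9 is the terminal atom. A triple bond joins these two atoms on both sides of the arrow, and the two formal charges are gone. The group keeps its two atoms and is attached by its other end: the isocyano group has become a cyano group. Both sides hold the same atoms, so nothing enters and nothing leaves.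

The rest of the molecule is a spectator as drawn. The ring has six carbons, and a methoxymethyl group stands on it, with one ring carbon between its point of attachment and C1. The methylene, the ether oxygen and the methyl carbon keep their bonds on both sides of the arrow. Every change sits at C1, C6 and N9, and the reaction as drawn is one step, with one saddle point between its two ends. How high does that saddle point lie?

Energies are electronic, at B3LYP-D3(BJ)/def2-SVP; the barrier is counted from the minimum at the reactant end of the path; each number in a solvent rests on single points at the gas-phase geometries and is set against the gas phase; 0.5 kcal/mol or less counts as about the same. The calculation finds a barrier of 42.1 kcal/mol in the gas phase. The conductor-like model raises the barrier by 0.3 kcal/mol in acetonitrile and raises it by 0.2 kcal/mol in toluene: both count as about the same as in the gas phase. SMD lowers the barrier by 0.5 kcal/mol in acetonitrile and lowers it by 0.3 kcal/mol in toluene: both count as about the same as in the gas phase. For acetonitrile SMD leaves the barrier 0.8 kcal/mol below the conductor-like model's, the larger of the two gaps between the models. The charges are IAO charges. The labelled atoms are C1, the ring carbon that carries the group, and N9 and C6, the nitrogen and the carbon of that group; at these atoms C1-C6 forms and C1-N9 breaks. The labelled atoms bear about as much charge, whatever its sign, at the transition state as at the reactant end of the path. Take 100 steps computed alike whose labelled atoms bear about as much charge, signs aside, at the transition state: acetonitrile in the conductor-like model lowers the barrier in 48 of them, leaves it about the same in 35 and raises it in 17; this step is among the 35 with about the same barrier; in SMD acetonitrile leaves this step's barrier about the same.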